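`C[N+:8]([C-:1](c1ccco1)[CH:7]=[CH2:4])=[CH2:3]`

Bond to make: C3-C4, in `C[N+:8]([C-:1](c1ccco1)[CH:7]=[CH2:4])=[CH2:3]>>C[N:8]1[C:1](c2ccco2)=[CH:7][CH2:4][CH2:3]1`. No drawn bond breaks outright. The rest is reshuffling in the drawing: N8-C3 drops to a single bond, C7-C4 drops to a single bond, and C1-C7 rises to a double bond.

The step drawn here, read from left to right, is a 1,5-electrocyclisation of a C-vinyl azomethine ylide.

What sits around the reacting atoms? C1 bears the furan ring and the formal minus charge; N8 bears the methyl group and the formal plus charge. C3 is a methylene end on N8, C4 a methylene end on C7, and C7 is joined to C1, so the chain closes through N8. The new ring has five atoms, one of them nitrogen.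

Open questions for later me: how long is C3-C4 at the saddle point, how far have the three reshuffling bonds moved by then, what do the two methylene ends do in charge, how high is the climb, and where does the step end?

A note to self on the terms: the bond orders are of Wiberg's kind, in the IAO basis and the charges are IAO charges, at B3LYP-D3(BJ)/def2-SVP.

Take the geometry now. The optimised structure has C3-C4 at 2.43 Å at the transition state. For comparison, the path closes with C3-C4 at 1.54 Å at the product end of the path.

In the calculation the new bond comes with a bond order of 0.42 for C3-C4 at the transition state, and C3-C4 has made 32% of its change in bond order. The three reshuffling bonds stand at a bond order of 1.41 for C1-C7, a bond order of 1.30 for N8-C3 and a bond order of 1.48 for C7-C4.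

Charges next, for the two methylene ends. The calculation starts from C3 with a charge of -0.30 e at the reactant end of the path and C4 with a charge of -0.35 e. It arrives with C3 with a charge of -0.25 e at the transition state and C4 with a charge of -0.34 e.

Where does all this put the transition state between reactant and product? The saddle point is early, and along the path the bonds change in one stage.

Now the energy. The level is PBE0-D3(BJ)/def2-TZVP//B3LYP-D3(BJ)/def2-SVP in the gas phase and the energies are given in electronic energy, unless something else is named; a barrier is counted from the reactant at its lowest located minimum. The step costs a barrier of 10.6 kcal/mol in electronic energy above the reactant at its lowest located minimum at PBE0-D3(BJ)/def2-TZVP//B3LYP-D3(BJ)/def2-SVP in the gas phase. It closes with a -40.2 kcal/mol reaction energy in electronic energy between the separate, relaxed molecules of the two sides at PBE0-D3(BJ)/def2-TZVP//B3LYP-D3(BJ)/def2-SVP in the gas phase.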